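`CO[B:9](OC)[CH2:1][C:3]#[CH:4].c1coc(C[CH:6]=[O:8])n1`

On the left of the step, boron B9 with its two methoxy groups sits on the methylene carbon C1, which is next to the alkyne carbon C3, and the aldehyde carbon C6 sits next to a methylene group that links it to an oxazole ring: `CO[B:9](OC)[CH2:1][C:3]#[CH:4].c1coc(C[CH:6]=[O:8])n1>>CO[B:9](OC)[O:8][C@H:6](Cc1ncco1)[CH:4]=[C:3]=[CH2:1]`. The step drawn here, read from left to right, is a propargylboration of an aldehyde, in which the far end of the triple bond takes the carbonyl carbon over a ring of six.

The boron compound is a propargyl boronic ester with a terminal alkyne; its triple bond is C3-C4, and the end carbon C4 carries one hydrogen. The other molecule on the left is an aldehyde with the double bond O8-C6, and its methylene group is joined to the ring carbon lying between the oxygen and the nitrogen of the five-membered oxazole. The right side holds one molecule, a borate ester with an allene chain. Two bonds are new there: C4-C6 forms between the alkyne end and the carbonyl carbon, and B9-O8 forms between boron and the carbonyl oxygen. One bond is gone: C1-B9 breaks, leaving C1 as the methylene terminus of the allene. C3-C1 rises to a double bond, and C3-C4, triple on the left, is a double bond on the right, so C3 is the central allene carbon. O8-C6 drops to a single bond, and O8 bridges C6 and B9. On the right, C6 is a stereocentre, drawn with one configuration.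

Both reaction energies are taken between the separate, relaxed molecules of the two sides, the reactant side's energy being taken off the product side's; the level is B3LYP-D3(BJ)/def2-SVP in the gas phase, for geometries and harmonic frequencies too; throughout this class two molecules become one. This step's reaction energy: -52.1 kcal/mol in electronic energy, -48.5 kcal/mol with zero-point energy; the correction is +3.6 kcal/mol. Zero-point energy is what vibrations hold even at absolute zero; one molecule made from two has more vibrations than the two had together. Taking every class together, over 22,029 computed steps in which two molecules become one, none larger than 28 non-hydrogen atoms, +4.5 kcal/mol is the median correction, and from +3.4 kcal/mol to +5.6 kcal/mol lie four in five; a step of an unknown class can go by this: add 4.5 kcal/mol to its electronic reaction energy, give or take 1.1 kcal/mol. That margin comes from the classes counted, most of them cycloadditions, and holds less often outside them. Within the class, over 34 counted steps, the correction has its median at +3.6 kcal/mol; +3.1 kcal/mol to +4.2 kcal/mol holds four of five; the step told here stands inside that range. Knowing the class sharpens the estimate: add 3.6 kcal/mol to the electronic reaction energy of a further step to reach the one with zero-point energy, margin 0.6 kcal/mol (how far that range reaches from its median); the margins told here describe the correction's spread, not the reaction energy's accuracy. Worked on this step, the rule by the count of molecules gives -47.6 kcal/mol; computed: -48.5 kcal/mol; 0.9 kcal/mol apart, inside the count's margin of 1.1 kcal/mol. The class's rule on this step: -52.1 kcal/mol plus 3.6 kcal/mol gives -48.5 kcal/mol, which is the computed value to the tenth; on this step the class's rule is the closer of the two.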